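`[CH2:3]=[CH:4][CH:9]=[O:8].C1CO[CH:2]=[CH:5]C1>>C1CO[C@H:2]2[CH2:3][CH:4]=[CH:9][O:8][C@H:5]2C1`

`FC(F)(F)[C:9]([CH:4]=[CH2:3])=[O:8].C1CO[CH:2]=[CH:5]C1>>FC(F)(F)[C:9]1=[CH:4][CH2:3][C@H:2]2OCCC[C@H:5]2[O:8]1`

Each of the two reactions drawn here, read from left to right, is a hetero-Diels-Alder reaction of a heterodiene with an alkene.

The single change between the two structures is the group on C4: a formyl group in the formyl member, a trifluoroacetyl group in the trifluoroacetyl member. Each of these groups contains C9 and O8, which with C3 and C4 make up the heterodiene. C9 bears a hydrogen in the formyl member and a trifluoromethyl group in the trifluoroacetyl member. That trifluoromethyl group thus sits on an atom of the heterodiene that gains no bond to a new partner, and next to O8, which does gain one. The heterodiene of the formyl member is propenal; that of the trifluoroacetyl member is a vinyl ketone. The alkene in both members is dihydropyran, a six-membered ring in which C2 carries the ring oxygen and C5 a ring methylene group. Two bonds form in each reaction: C3-C2 and O8-C5. No bond breaks outright. C2-C5, C3-C4 and C9-O8 each drop to a single bond, and C4-C9 rises to a double bond. Each product is bicyclic: a new six-membered ring of C2, C3, C4, C9, O8 and C5 is fused to the ring of the dihydropyran at C2 and C5. The trifluoroacetyl member's product keeps its trifluoromethyl group on C9.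

The geometries come from the gas phase for both media; the kind of energy and the level stay the same throughout: electronic energy, at B3LYP-D3(BJ)/def2-SVP; for either member a barrier is the height above the separated molecules; gaps of 1.0 kcal/mol or less are left uncalled.

In the gas phase one finds a barrier of 22.3 kcal/mol for the formyl member and of 16.4 kcal/mol for the trifluoroacetyl member; the gap is 5.9 kcal/mol, and the lower barrier is the trifluoroacetyl member's.

In a conductor-like polarizable continuum model of acetonitrile the calculation gives 23.9 kcal/mol for the formyl member and 16.7 kcal/mol for the trifluoroacetyl member; the trifluoroacetyl member's is the lower by 7.2 kcal/mol.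

Set against the gas phase, the conductor-like model of acetonitrile moves the formyl member's barrier by +1.6 kcal/mol and the trifluoroacetyl member's by +0.3 kcal/mol; the trifluoroacetyl member's barrier less the formyl member's makes a gap of -5.9 kcal/mol before the change and of -7.2 kcal/mol after, a move of 1.3 kcal/mol.

With 110 pairs of 138 reactions of this class counted, a barrier's move has a median size of 1.0 kcal/mol, a gap's move one of 0.5 kcal/mol, and eight of ten gaps move by no more than 1.3 kcal/mol; among the 65 pairs with a called gap in the gas phase the order is the same in the conductor-like model of acetonitrile for 63, the other way round for none and too close to call for 2; this pair is among those counted.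

When a further pair of the class is taken up, the gap in the gas phase carries over to the conductor-like model of acetonitrile as it is, within 1.3 kcal/mol in eight cases of ten; a single barrier is another matter: its median move, 1.0 kcal/mol, is at least twice the gap's, 0.5 kcal/mol; the 1.3 kcal/mol comes from the spread of the gaps' moves and says nothing of the error of the continuum model.

Here the gap moves by 1.3 kcal/mol, which is within the allowance of 1.3 kcal/mol; the trifluoroacetyl member has the lower barrier in the gas phase and in the conductor-like model of acetonitrile alike: the order holds.

How often such an estimate holds was counted on some computed cases of the class; for further cases it may hold less often.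

Outside that comparison, on the same geometries, the more reliable ωB97M-V/def2-TZVP gives gas-phase barriers of 29.4 kcal/mol for the formyl member and 23.6 kcal/mol for the trifluoroacetyl member.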